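`CC(C)C[C:4]#[N+:5][S-:9].CS[CH:6]=[CH2:1]`

Two bonds have to be made, C4-C6 and S9-C1, and we write them against the reaction as drawn: `CC(C)C[C:4]#[N+:5][S-:9].CS[CH:6]=[CH2:1]>>CS[C@H:6]1[C:4](CC(C)C)=[N:5][S:9][CH2:1]1`. C6-C1 drops to a single bond. C4-N5 is a triple bond on the left of the board and a double bond on the right. No bond on the board breaks outright. In the left partner, C4 carries the branched alkyl chain, N5 bears a formal positive charge and S9 a formal negative one. In the alkene, C6 carries the methylthio group and C1 is the bare methylene end. The product as drawn is a five-membered ring with sulfur bonded to nitrogen.

The step drawn here, read from left to right, is a 1,3-dipolar cycloaddition of a nitrile sulfide to an alkene.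

We locate the saddle point and the minima on both sides at B3LYP-D3(BJ)/def2-SVP, and every other level enters as a single point on those geometries. So what is open? How high is the saddle point at the level of the geometry? What barrier stands at each of the other levels, and what reaction energy? How large is each difference from the geometry's own level?

One convention goes on the board: barriers are counted from the separated molecules; unless something else is named they are given in electronic energy, in the gas phase, at B3LYP-D3(BJ)/def2-SVP. For the geometry's own level, the calculation gives a barrier of 4.8 kcal/mol in electronic energy above the separated molecules at B3LYP-D3(BJ)/def2-SVP in the gas phase. Now we keep the structures and change the level. One single point carries a barrier of 10.0 kcal/mol in electronic energy above the separated molecules at M06-2X/6-311+G(d,p)//B3LYP-D3(BJ)/def2-SVP in the gas phase. A second brings a barrier of 7.2 kcal/mol in electronic energy above the separated molecules at PBE0-D3(BJ)/def2-TZVP//B3LYP-D3(BJ)/def2-SVP in the gas phase. A third has a barrier of 9.3 kcal/mol in electronic energy above the separated molecules at ωB97X-D/def2-SVP//B3LYP-D3(BJ)/def2-SVP in the gas phase.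

Now the two ends of the step, the relaxed partners on the left and the relaxed ring on the right. The geometry's own level assigns a reaction energy of -43.5 kcal/mol in electronic energy between the separate, relaxed molecules of the two sides at B3LYP-D3(BJ)/def2-SVP in the gas phase. In the same order of levels, we write down a reaction energy of -45.0 kcal/mol in electronic energy between the separate, relaxed molecules of the two sides at M06-2X/6-311+G(d,p)//B3LYP-D3(BJ)/def2-SVP in the gas phase. Beneath it goes a reaction energy of -49.1 kcal/mol in electronic energy between the separate, relaxed molecules of the two sides at PBE0-D3(BJ)/def2-TZVP//B3LYP-D3(BJ)/def2-SVP in the gas phase. The column closes with a reaction energy of -49.0 kcal/mol in electronic energy between the separate, relaxed molecules of the two sides at ωB97X-D/def2-SVP//B3LYP-D3(BJ)/def2-SVP in the gas phase.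

We return to the saddle point and take the differences line by line, in the same order. In electronic energy in the gas phase, the change from B3LYP-D3(BJ)/def2-SVP to M06-2X/6-311+G(d,p)//B3LYP-D3(BJ)/def2-SVP raises the barrier, counted from the separated molecules, by 5.1 kcal/mol. On the second line of the board, in electronic energy in the gas phase, the change from B3LYP-D3(BJ)/def2-SVP to PBE0-D3(BJ)/def2-TZVP//B3LYP-D3(BJ)/def2-SVP raises the barrier, counted from the separated molecules, by 2.3 kcal/mol. And on the third line, in electronic energy in the gas phase, the change from B3LYP-D3(BJ)/def2-SVP to ωB97X-D/def2-SVP//B3LYP-D3(BJ)/def2-SVP raises the barrier, counted from the separated molecules, by 4.4 kcal/mol.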